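`C[N-:1][N+:6]#[C:8]c1ccc(F)cc1.CCO[C:4]#[CH:7]`

When one cycloaddition is changed at a single place, the group on C4, how high is its barrier for each group, and which other computed quantity changes from member to member beside it?

Before any number, what has to be known is what reacts. The ethoxy member as drawn is `C[N-:1][N+:6]#[C:8]c1ccc(F)cc1.CCO[C:4]#[CH:7]>>CCO[c:4]1[c:8](-c2ccc(F)cc2)[n:6][n:1](C)[cH:7]1`. One partner is `C[N-:1][N+:6]#[C:8]c1ccc(F)cc1`: N1 carries a methyl group and a formal negative charge, N6 carries a formal positive charge, and C8 carries an aryl ring with fluorine on it. The other partner is a terminal alkyne, with hydrogen on C7 and the varied group on C4. In every member two bonds form, C8-C4 and N1-C7, and nothing is drawn as breaking. The atoms N1, N6, C8, C4 and C7 close into the five-membered ring of the product, `CCO[c:4]1[cH:7][n:1](C)[n:6][c:8]1-c1ccc(F)cc1`. C8-N6 and C4-C7, drawn triple in the reactants, stand inside that ring.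

What differs? The fluorine-bearing partner stays the same throughout, and the change sits directly on C4, one of the two carbons of the alkyne. The ethoxy member, `[CH:7]#[C:4]OCC`, puts an oxygen straight on C4. The methoxymethyl member, `[CH:7]#[C:4]COC`, also holds an oxygen, with one methylene group between it and C4. In the 2-thienyl member, `[CH:7]#[C:4]c1cccs1`, C4 is bonded to a carbon of a five-membered ring, next to its sulfur. In the cyclopropyl member, `[CH:7]#[C:4]C1CC1`, C4 is bonded to a carbon of a three-membered ring. Two groupings can be read off these drawings: the atom bonded to C4, oxygen for ethoxy and carbon for the other three; and the kind of group, open chains with oxygen for ethoxy and methoxymethyl, rings for 2-thienyl and cyclopropyl. In the methoxymethyl, 2-thienyl and cyclopropyl members, the reacting atoms of the transition state form a ring of five atoms.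

Do the two chains with oxygen sit together in their barriers, and do the two rings? A common convention comes first: here the level is ωB97M-V/def2-TZVP//B3LYP-D3(BJ)/def2-SVP in the gas phase, energies are told in electronic energy and a barrier is measured from the separated molecules, save where something else is named. The chains with oxygen are the place to begin: the barrier in electronic energy above the separated molecules at ωB97M-V/def2-TZVP//B3LYP-D3(BJ)/def2-SVP in the gas phase for the ethoxy member, 6.9 kcal/mol, and that for the methoxymethyl member, 6.1 kcal/mol, are about the same. For the two rings, the barrier in electronic energy above the separated molecules at ωB97M-V/def2-TZVP//B3LYP-D3(BJ)/def2-SVP in the gas phase for the cyclopropyl member, 8.3 kcal/mol, is higher than that for the 2-thienyl member, 5.5 kcal/mol. How wide is the whole spread? The calculation puts it at a range of 2.8 kcal/mol between the lowest and the highest value of the barrier in electronic energy above the separated molecules at ωB97M-V/def2-TZVP//B3LYP-D3(BJ)/def2-SVP in the gas phase in the series. A second reading of that spread comes with a range of 3.3 kcal/mol between the lowest and the highest value of the barrier in electronic energy above the separated molecules at B3LYP-D3(BJ)/def2-SVP in the gas phase in the series.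

A barrier leaves open what the complete step releases. What does the reaction energy do from member to member? In rising order of the reaction energy in electronic energy between the separate, relaxed molecules of the two sides at ωB97M-V/def2-TZVP//B3LYP-D3(BJ)/def2-SVP in the gas phase: the ethoxy member, -117.9 kcal/mol; the methoxymethyl member, -115.8 kcal/mol; the 2-thienyl member, -113.6 kcal/mol; the cyclopropyl member, -112.5 kcal/mol.

Now the transition state itself. Where on the path does it stand, and what has become of the new bonds there? A measure has to be named for that: bond orders are Wiberg bond orders in the IAO basis, at B3LYP-D3(BJ)/def2-SVP. On the position, the transition state is early in all four members. What figure stands behind that word? For the chains with oxygen, on average the two forming bonds stand at 15% of their change in bond order at the transition state of the ethoxy member, and on average the two forming bonds stand at 15% of their change in bond order at the transition state of the methoxymethyl member. For the rings, on average the two forming bonds stand at 16% of their change in bond order at the transition state of the 2-thienyl member, and on average the two forming bonds stand at 16% of their change in bond order at the transition state of the cyclopropyl member.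

A mean can hide a difference between two bonds, and a sceptic has to look at each pair. How do C8-C4 and N1-C7 stand against each other, member by member? With oxygen straight on C4, C8-C4 and N1-C7 are about equally far along at the transition state of the ethoxy member. With the methylene group in between, N1-C7 and C8-C4 are about equally far along at the transition state of the methoxymethyl member. For the three-membered ring, at the transition state of the cyclopropyl member, N1-C7 and C8-C4 are about equally far along. The 2-thienyl member remains, and each bond has its own figure there: C8-C4 has covered 14% of the way to its product bond order at the transition state of the 2-thienyl member, and N1-C7 has covered 18% of the way to its product bond order.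

One quantity is left to ask about: how evenly do the bonds change in each member? The two chains with oxygen show a synchronicity of 0.93 at the transition state of the ethoxy member and a synchronicity of 0.96 at the transition state of the methoxymethyl member. The two rings show a synchronicity of 0.84 at the transition state of the 2-thienyl member and a synchronicity of 0.99 at the transition state of the cyclopropyl member.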